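The bonds that have to be made and broken can be read from the labelled reaction, `N[N:3]([C:1](=O)O)[CH3:8]>>N[N:3]=[CH2:8].O=[CH:1]O`. A class means here the same pattern of bonds that form, break or change their order, between the same elements; its members are steps of two public data sets, computed anew. In this step one bond forms, C1-H8, and two bonds break, C8-H8 and N3-C1, while C8-N3 rises to a double bond. The reactant, `[CH3:8][N:3](N)[C:1](=O)O`, is a neutral carbamic acid with three groups on its nitrogen. N3 is bonded to the carboxyl carbon C1, to the methyl carbon C8 and to the nitrogen of an amino group. N3 itself bears no hydrogen, and it is the one atom that joins C1 and C8 in the reactant. C1 bears a doubly bonded oxygen and a hydroxyl group, and no bond to either oxygen is among those that change. C8 bears three hydrogens: H8 is the one that leaves it, and the other two remain. The hydroxyl hydrogen remains on its oxygen, and the amino group keeps both of its hydrogens and its bond to N3. H8 passes from carbon to carbon, from C8 to C1. At the saddle point the reacting atoms C1, N3, C8 and H8 form a ring of four atoms. One molecule gives two, and no formal charge is drawn on either side. The products are `[CH2:8]=[N:3]N`, in which N3 and the methylene end C8 share the new double bond, and formic acid, `O=[CH:1]O`, in which C1 now bears the former H8.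

Both barriers are electronic energies in the gas phase, counted from the minimum at the reactant end of the path, on geometries from B3LYP-D3(BJ)/def2-SVP. At B3LYP/def2-SVP this step's barrier is 95.6 kcal/mol, at B3LYP-D3(BJ)/def2-SVP 95.6 kcal/mol: a move by 0.0 kcal/mol. Eight of ten of the 86 steps of its class computed alike show a move between -0.7 kcal/mol and +0.2 kcal/mol, with a median of -0.3 kcal/mol: this step lies inside that span. A small median move, -0.3 kcal/mol: what counts on a next step of this class computed alike is the allowance, 0.5 kcal/mol around the barrier at B3LYP/def2-SVP with the median added: it held in eight of ten or more of these steps. This step's own sum, 95.3 kcal/mol, misses its barrier at B3LYP-D3(BJ)/def2-SVP by 0.3 kcal/mol: within the allowance; with nothing added the two barriers lie 0.0 kcal/mol apart; this step is one of the 86 steps counted.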